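`F[C:1]([CH:4]=[CH2:7])=[CH2:5].O=C/[CH:6]=[CH:9]/C(F)(F)F`

Student: How close can somebody come to the barrier and the transition-state geometry of this cycloaddition by looking at the drawn structures alone?

Let me answer with one case in which that was tried. The forecaster thought at once of a cycloaddition between a diene and an alkene that closes a ring in a single step. The forecaster reasoned that the alkene, with an aldehyde group on one carbon and a trifluoromethyl group on the other, should be hungry for electrons. It reasoned that the fluorine would change the diene only slightly, so the electronic part of the barrier should be moderate. The forecaster argued that bringing two free molecules together should add an entropy cost on top of that, and that the free-energy barrier should be set accordingly.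

On the two new bonds the forecaster reasoned from the substituents. It thought that the fluorine on C1 should make the neighbouring terminus C5 the keener nucleophile of the two diene ends. It reasoned that C5 would meet C6, which it mistook for the carbon switched on by conjugation with the carbonyl group; that conjugation in fact activates the β carbon, C9. The forecaster pictured the trifluoromethyl group on C9 as an obstacle that would keep C7 at a distance. One contact, C5-C6, was therefore expected to be the tighter one at the saddle point, and C7-C9 was expected to be the more open one. The forecaster assumed that the reaction would release energy but would still have to pay for reshaping both molecules, so it guessed a central transition state.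

Now to what can be read off the drawing, and then to the calculation. The whole reaction is `F[C:1]([CH:4]=[CH2:7])=[CH2:5].O=C/[CH:6]=[CH:9]/C(F)(F)F>>O=C[C@H:6]1[CH2:5][C:1](F)=[CH:4][CH2:7][C@@H:9]1C(F)(F)F`. To fix the names, partner A is `[CH2:7]=[CH:4][C:1](=[CH2:5])F`, which bears C1, C4, C5 and C7, and partner B is `O=C/[CH:6]=[CH:9]/C(F)(F)F`, which bears C6 and C9. Two bonds form, C7-C9 and C5-C6, and they close a ring of six atoms in the product `O=C[C@H:6]1[CH2:5][C:1](F)=[CH:4][CH2:7][C@@H:9]1C(F)(F)F`. Within the diene, C7-C4 drops to a single bond and C1-C5 drops to a single bond, while C4-C1 rises to a double bond. In the alkene, C9-C6 drops to a single bond. The path studied is the endo one, with the reacting atoms in a ring of six at the saddle point, and the path runs in one stage.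

Start with geometry, taking the bond at the trifluoromethyl-bearing carbon. The optimised saddle point has a C7-C9 distance of 2.13 Å at the transition state. On that contact, the forecast of 2.42 Å for C7-C9 is 0.29 Å longer than the calculated value. The other new bond joins the methylene end next to the fluorinated carbon to the carbon that carries the aldehyde group, and here the structure shows a C5-C6 distance of 2.45 Å. The forecast of 2.22 Å for C5-C6 is 0.23 Å shorter than the calculated value. Both contacts end alike in the ring, with a C7-C9 distance of 1.54 Å at the product end of the path and a C5-C6 distance of 1.54 Å.

Next, how high is the climb? A word on conventions: energies are given in free energy (harmonic, 1 M) at PBE0-D3(BJ)/def2-TZVP//B3LYP-D3(BJ)/def2-SVP in the gas phase, unless something else is named, and a barrier is counted from the separated molecules. In electronic terms, the 18.5 kcal/mol of electronic energy to distort partner A, the 11.9 kcal/mol of electronic energy to distort partner B and the electronic interaction energy of -22.9 kcal/mol between them add up to the barrier of 7.5 kcal/mol in electronic energy above the separated molecules at B3LYP-D3(BJ)/def2-SVP in the gas phase. The free-energy calculation arrives at a barrier of 23.6 kcal/mol in free energy (harmonic, 1 M) above the separated molecules at PBE0-D3(BJ)/def2-TZVP//B3LYP-D3(BJ)/def2-SVP in the gas phase. As to that height, the blind forecast of 25.5 kcal/mol for the barrier in free energy (harmonic, 1 M) above the separated molecules at PBE0-D3(BJ)/def2-TZVP//B3LYP-D3(BJ)/def2-SVP in the gas phase lies 1.9 kcal/mol over the calculated value and counts as a hit. Beyond the saddle point the product is reached with a reaction energy in free energy (harmonic, 1 M) between the separate, relaxed molecules of the two sides at PBE0-D3(BJ)/def2-TZVP//B3LYP-D3(BJ)/def2-SVP in the gas phase that comes to -33.6 kcal/mol.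

What remains is where along the way the saddle point lies. Bond orders speak to this, and by bond order is meant the Wiberg bond order in the IAO basis, by charge the IAO charge, at B3LYP-D3(BJ)/def2-SVP. For the bond at C9, C7-C9 has made 41% of its change in bond order at the transition state. For its companion, C5-C6 has made 25% of its change in bond order. Averaged over the pair, the two forming bonds have made 33% of their change in bond order on average. Regarding the position of the saddle point, the blind forecast that the transition state would be central does not hold: this is an early transition state.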